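In `[N-:7]=[N+:5]=[O:2].c1cc([C:1]#[CH:8])ccn1>>c1cc(-[c:1]2[n:7][n:5][o:2][cH:8]2)ccn1`, the bonds to be made are O2-C8 and N7-C1. As drawn, from left to right, this step is a 1,3-dipolar cycloaddition of nitrous oxide to an alkyne.

What are the two molecules? `[N-:7]=[N+:5]=[O:2]` is a chain of three atoms, with N5 in the middle bearing the formal positive charge, N7 at one end bearing the formal negative charge, and O2 at the other end. `c1cc([C:1]#[CH:8])ccn1` is a pyridine with a terminal alkyne on the ring carbon opposite the ring nitrogen.

What sits at the reacting carbons? C8 carries one hydrogen. C1 carries the pyridine ring, joined to it by a carbon-carbon single bond.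

What becomes of the bonds already there? O2-N5, drawn double in the reactant, drops to a single bond. C8-C1, drawn triple in the alkyne, is a ring bond in the product.

What ring results? `c1cc(-[c:1]2[n:7][n:5][o:2][cH:8]2)ccn1` holds a new ring of five atoms, linked in the order C1, N7, N5, O2, C8.

As its zero a barrier has the separated molecules; the barriers told here are electronic energies, all at B3LYP-D3(BJ)/def2-SVP; nothing was optimised in a solvent model: the gas-phase geometries are kept, and the energy in such a model is computed on them as they are. The barrier of this step is 24.6 kcal/mol in the gas phase, 26.4 kcal/mol in a conductor-like polarizable continuum model of acetonitrile; the shift with the change of medium is +1.8 kcal/mol. In the class as counted, 99 steps, this change of medium moves the barrier by +1.7 kcal/mol in the median; +1.3 kcal/mol to +2.3 kcal/mol covers eight of ten steps; this step, itself counted, lies within that span. If a further step of this class is in question, add 1.7 kcal/mol to its barrier in the gas phase to estimate the one in the conductor-like model of acetonitrile; the margin that goes with the estimate is 0.6 kcal/mol (so far does the span reach from its median); such a margin leaves the continuum model's own error aside. For the step at hand, 24.6 kcal/mol plus 1.7 kcal/mol gives 26.3 kcal/mol, and the calculation in the conductor-like model of acetonitrile has 26.4 kcal/mol, and that leaves 0.1 kcal/mol, inside the margin; without the 1.7 kcal/mol of the rule the gap is 1.8 kcal/mol.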